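`O=[C:5]1[O:8][C@@H:1]2[CH:4]=[CH:3][C@@:9]1(C(F)(F)F)[C:7](c1cccs1)=[CH:11]2>>O=[C:5]=[O:8].FC(F)(F)[c:9]1[cH:3][cH:4][cH:1][cH:11][c:7]1-c1cccs1`

`O=[C:5]1[O:8][C@@H:1]2[CH:4]=[CH:3][C@@:9]1(C(F)(F)F)[C:7](C(F)(F)F)=[CH:11]2>>O=[C:5]=[O:8].FC(F)(F)[c:9]1[cH:3][cH:4][cH:1][cH:11][c:7]1C(F)(F)F`

As drawn, from left to right, either reaction is a retro-Diels-Alder loss of carbon dioxide from the bicyclic adduct of a 2-pyrone and an alkyne.

The 2-thienyl member and the trifluoromethyl member share one skeleton. Each reactant is a bicyclic lactone with C1 and C9 as its bridgeheads, and three bridges join these two atoms. One bridge is C4 and C3, drawn with a double bond between them. A second is C11 and C7, also drawn with a double bond. The third is the ester link of O8 and C5, with O8 bonded to C1, C5 bonded to C9, and a carbonyl oxygen on C5. In both members C1 carries a hydrogen and C9 carries a trifluoromethyl group.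

Two bonds break in either reaction, C9-C5 and C1-O8, and none forms. The ester bridge leaves as carbon dioxide, in which O8-C5 rises to a double bond. The six carbons C1, C4, C3, C9, C7 and C11 remain as one ring, which is a benzene ring in the second product.

The one group that is changed sits on C7: a 2-thienyl group in the 2-thienyl member, a trifluoromethyl group in the trifluoromethyl member. C7 is an end of neither breaking bond. It stands next to C9, an end of C9-C5, and C11 lies between it and C1, an end of C1-O8. The 2-thienyl member gives a benzene with a trifluoromethyl group and a 2-thienyl group on adjacent carbons; the trifluoromethyl member gives a benzene with two trifluoromethyl groups on adjacent carbons.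

Each structure is the one optimised in the gas phase, with the solvent model added by a single-point calculation; which barrier is the lower is said only for gaps over 1.0 kcal/mol; for either member a barrier is the height above the reactant at its lowest located minimum; all barriers here are electronic energies from one level, B3LYP-D3(BJ)/def2-SVP.

For the 2-thienyl member the barrier in the gas phase is 13.7 kcal/mol, for the trifluoromethyl member it is 15.0 kcal/mol, a gap of 1.3 kcal/mol with the 2-thienyl member as the lower.

In a conductor-like polarizable continuum model of acetonitrile the barrier is 12.7 kcal/mol for the 2-thienyl member and 14.4 kcal/mol for the trifluoromethyl member, a gap of 1.7 kcal/mol with the 2-thienyl member as the lower.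

Set against the gas phase, the conductor-like model of acetonitrile moves the 2-thienyl member's barrier by -1.0 kcal/mol and the trifluoromethyl member's by -0.6 kcal/mol; the gap between the two, counted as the trifluoromethyl member's barrier less the 2-thienyl member's, changes from +1.3 kcal/mol to +1.7 kcal/mol, by 0.4 kcal/mol.

For the 329 pairs counted in this class, which 247 reactions make up, the sizes of the moves have these medians: 1.0 kcal/mol for a barrier, 0.4 kcal/mol for a gap; for eight of ten gaps the move is 0.7 kcal/mol or less; the order that is called in the gas phase, in 129 pairs, stands in the conductor-like model of acetonitrile in 109, is turned round in none and is too close to call in 20; this pair is one of those counted.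

Turning to a further pair of the class, take the gap in the gas phase as the estimate of the gap in the conductor-like model of acetonitrile, usually to within 0.7 kcal/mol; a single barrier is another matter: its median move, 1.0 kcal/mol, is at least twice the gap's, 0.4 kcal/mol; what is counted is what the change of medium does to a pair's gap, not the error of the continuum model.

This pair's own move of the gap, 0.4 kcal/mol, lies within the 0.7 kcal/mol that covers eight cases of ten; the order of the two holds, with the 2-thienyl member the lower in the gas phase as in the conductor-like model of acetonitrile.

How often such an estimate holds was counted on some computed cases of the class; for further cases it may hold less often.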